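Which groups sit on or next to the reacting atoms of `CC(=O)[CH:1]=[N+:9]=[N-:4].N#C[C:2]#[C:8]C#N>>CC(=O)[C@H:1]1[N:9]=[N:4][C:8](C#N)=[C:2]1C#N`?

On the left stands the diazo compound. C1 carries one hydrogen and an acetyl group, whose carbonyl carbon is bonded directly to C1. C1 is doubly bonded to N9, and N9 is doubly bonded to the terminal nitrogen N4. N9 bears the formal positive charge and N4 the formal negative charge. In the alkyne a triple bond joins C2 and C8, and each of these two carbons bears one cyano group. The alkyne has no hydrogen atom.

As drawn, from left to right, this step is a 1,3-dipolar cycloaddition of a diazo compound to an alkyne.

Which atoms meet? Two bonds form, and each joins an end of the diazo unit to an end of the alkyne. C1-C2 is a new bond from the carbon of the diazo compound to one alkyne carbon. N4-C8 is a new bond from the terminal nitrogen to the other alkyne carbon. N9, the central nitrogen, takes on no new partner.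

What happens to the bonds already there? As drawn, none breaks. C1-N9 drops to a single bond. C2-C8, a triple bond in the alkyne, is drawn as a double bond in the product.

What is new in the product? It holds a new five-membered ring, with its two nitrogens side by side. C1, now a ring atom, is a stereocentre bearing the hydrogen and the acetyl group. C2 and C8 each bear a cyano group on the ring's carbon-carbon double bond.

Geometries from B3LYP-D3(BJ)/def2-SVP; on them electronic energies in the gas phase, barriers from the separated molecules. This step's barrier reads 19.4 kcal/mol at B3LYP/def2-SVP and 11.9 kcal/mol at B3LYP-D3(BJ)/def2-SVP, a move by -7.5 kcal/mol. Of its class 226 steps are computed alike: for them that move has a median of -7.9 kcal/mol, and eight of ten lie between -9.7 kcal/mol and -6.2 kcal/mol: this step lies inside that span. In eight of ten or more of these steps the class's median, added to the barrier at B3LYP/def2-SVP, gave the barrier at B3LYP-D3(BJ)/def2-SVP to within 1.8 kcal/mol: on a next step of the class computed alike allow for that much. Tried on this step: 11.5 kcal/mol expected, 11.9 kcal/mol found at B3LYP-D3(BJ)/def2-SVP: off by 0.4 kcal/mol, inside the allowance.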